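Reading this as someone who has to make the ring, I start on the left of the scheme, the reactant end of the path, where no bond has changed yet: `COC/[CH:1]=[S+:3]/[O-:7].C[C:8]#[C:2]Br>>COC[C@H:1]1[S:3][O:7][C:8](C)=[C:2]1Br`. The step drawn here, read from left to right, is a 1,3-dipolar cycloaddition of a sulfine (a thiocarbonyl oxide) to an alkyne.

On the left, C1 carries a hydrogen and a methoxymethyl group and is double-bonded to S3. S3 bears a formal plus charge and holds O7, which bears a formal minus charge. The other partner is a short alkyne: C8 carries a methyl group, C2 carries a bromine, and a triple bond joins the two carbons.

Now the right side. Two bonds form, C1-C2 and O7-C8. C1 and O7 are the two ends of the sulfine unit and C2 and C8 are the two alkyne carbons, so each end of the unit picks up one alkyne carbon. The ring as drawn has five atoms: C1, S3, O7, C8 and C2. C1-S3 drops to a single bond, and C2-C8 is drawn as a double bond. S3 and O7 stay joined, and the formal charges are gone. The bromine ends up on the ring carbon joined to C1, the methyl group on the ring carbon joined to O7.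

What a chemist wants from the calculation is plain: where the transition state lies and how high the climb to it is. For the figures that come, unless something else is named, an energy here is an electronic energy at B3LYP-D3(BJ)/def2-SVP in the gas phase, and a barrier is counted from the complex of the two partners. Bond orders are Wiberg bond orders in the IAO basis.

With C1-C2 and O7-C8 as the bonds to watch, where does the transition state lie? The transition state lies at 36% of the stretch of the path in which the bonds change. Judged by how far the bond changes have come, the transition state is early. Look at the atoms C1, C2, O7 and C8 at that spot. At 36% of the stretch of the path in which the bonds change the electronic energy at B3LYP-D3(BJ)/def2-SVP in the gas phase is 16.1 kcal/mol above the complex of the two partners, with C1-C2 at 2.29 Å (bond order 0.30), O7-C8 at 2.21 Å (0.26).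

How high is that climb? The climb comes out as a barrier in electronic energy above the complex of the two partners at B3LYP-D3(BJ)/def2-SVP in the gas phase that comes to 16.1 kcal/mol. Beside it stands a barrier in electronic energy above the complex of the two partners at ωB97M-V/def2-TZVP//B3LYP-D3(BJ)/def2-SVP in the gas phase that comes to 23.3 kcal/mol. Along the path the bonds change in one stage.

On the far side of the top, look again at C1, C2, O7 and C8, the atoms that close the ring. At 96% of the stretch of the path in which the bonds change the electronic energy at B3LYP-D3(BJ)/def2-SVP in the gas phase is 42.0 kcal/mol below the complex of the two partners, with C1-C2 at 1.60 Å (bond order 0.97), O7-C8 at 1.47 Å (0.97). At 96% of that stretch the path is not yet at its end: the energy there lies 20.7 kcal/mol above the minimum at the product end of the path. End to end, the calculation gives a -62.7 kcal/mol reaction energy in electronic energy between the minima at the two ends of the path at B3LYP-D3(BJ)/def2-SVP in the gas phase. A basis as small as def2-SVP describes oxidised sulfur poorly. On the same geometries the more reliable ωB97M-V/def2-TZVP gives this step a reaction energy of -54.2 kcal/mol.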